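The forecaster thought first of the two groups on one alkene in `CC[C:4]([CH:5]=[CH2:2])=[CH2:8].CO/[CH:6]=[CH:3]/C#N>>CC[C:4]1=[CH:5][CH2:2][C@@H:3](C#N)[C@H:6](OC)[CH2:8]1`: the cyano group on C3 should pull electron density and the methoxy group on C6 should push it back.

As drawn, from left to right, this step is a Diels-Alder reaction.

Partner A is `[CH2:2]=[CH:5][C:4](=[CH2:8])CC`, which bears C2, C4, C5 and C8, and partner B is `CO/[CH:6]=[CH:3]/C#N`, which bears C3 and C6.

What can be read off the drawing alone? Two new bonds form, C2-C3 and C8-C6, and they close a six-membered ring. In that ring C5-C4 rises to a double bond, while C2-C5 and C4-C8 drop to single bonds. C3-C6 drops to a single bond as well. The ethyl group stays on C4, the cyano group on C3 and the methoxy group on C6.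

Everything beyond that has to be reasoned, so what can be inferred from these structures alone? The forecaster reasoned that the cyano group should lower the empty orbital of partner B and that the methoxy group should partly undo this. The forecaster judged partner B only moderately electron-poor, so the reaction was expected to be slower than with bare acrylonitrile.

Where should the stronger contact lie? The forecaster reasoned that the cyano group should concentrate the largest lobe of that empty orbital on C6, the carbon remote from it. The forecaster assumed that the ethyl group on C4 should raise the filled orbital of partner A slightly and enlarge its lobe at C8. The two large lobes at C8 and C6 should match, and that pairing should make C8-C6 the more advanced bond. The forecaster expected C2-C3 to trail because C3 should carry less electrophilic character and because charge near the cyano group should spread only late. The forecaster pictured a fairly symmetric geometry, with C8-C6 the shorter of the two forming bonds and C2-C3 the longer. A barrier somewhat above that of the plain acrylonitrile case was expected, on account of the methoxy group and the difference between the two forming bonds. The forecaster concluded that the transition state would be central, with no strong bias toward reactants or product.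

Each of these claims can now be tested, beginning with the simplest question: how close do the reacting carbons stand at the saddle point? Take the contact at the cyano-bearing carbon. The optimised structure has C2-C3 at 2.29 Å at the transition state. The forecast of 2.40 Å for C2-C3 came out 0.11 Å too long, which counts as a hit.

Then the contact at the methoxy-bearing carbon. The same geometry has C8-C6 at 2.14 Å. The forecast of 2.15 Å for C8-C6 came out 0.01 Å too long, which counts as a hit.

For scale, the path ends with C2-C3 at 1.55 Å at the product end of the path and C8-C6 at 1.54 Å.

A distance alone leaves a question open: how much bonding is present there? Charges are IAO charges and bond orders are Wiberg bond orders in the IAO basis, at B3LYP-D3(BJ)/def2-SVP. The bond order of C2-C3 at the transition state, 0.34, is smaller than that of C8-C6, 0.42.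

The old framework has to be read as well. The saddle point shows a C5-C4 bond order of 1.37 at the transition state and a C2-C5 bond order of 1.50. Beside these stand a C4-C8 bond order of 1.44 and a C3-C6 bond order of 1.33.

How much of the whole change has happened at that point? C2-C3 has made 35% of its change in bond order, and C8-C6 has made 43% of its change in bond order. The two forming bonds have made 39% of their change in bond order on average, with a synchronicity of 0.90 at the transition state. The blind forecast that the transition state would be central does not hold: this is an early transition state.

A sceptic also asks whether the route breaks into parts. The path has a single stage.

Which way does electron density move between the partners? The orbitals come first: the calculation places the HOMO of partner A at -6.4 eV at B3LYP-D3(BJ)/def2-SVP and the LUMO of partner B at -1.0 eV at B3LYP-D3(BJ)/def2-SVP. The opposite pairing consists of the HOMO of partner B at -7.0 eV at B3LYP-D3(BJ)/def2-SVP and the LUMO of partner A at -0.8 eV at B3LYP-D3(BJ)/def2-SVP. The gap from the HOMO of partner A to the LUMO of partner B at B3LYP-D3(BJ)/def2-SVP, 5.4 eV, is smaller than the gap from the HOMO of partner B to the LUMO of partner A at B3LYP-D3(BJ)/def2-SVP, 6.2 eV. And the charge itself, at the saddle point? Partner A has given up 0.08 e of charge at the transition state, and partner B has taken up 0.08 e of charge at the transition state.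

What remains is the cost, and for that the terms have to be stated. Unless something else is named, barriers are counted from the separated molecules and given in electronic energy, in the gas phase, at ωB97M-V/def2-TZVP//B3LYP-D3(BJ)/def2-SVP. The end of the path comes first, with a reaction energy of -42.1 kcal/mol in electronic energy between the separate, relaxed molecules of the two sides at ωB97M-V/def2-TZVP//B3LYP-D3(BJ)/def2-SVP in the gas phase. The climb to the saddle point comes out as a barrier of 26.3 kcal/mol in electronic energy above the separated molecules at ωB97M-V/def2-TZVP//B3LYP-D3(BJ)/def2-SVP in the gas phase. The blind forecast of 22.5 kcal/mol for the barrier in electronic energy above the separated molecules at ωB97M-V/def2-TZVP//B3LYP-D3(BJ)/def2-SVP in the gas phase came out 3.8 kcal/mol too low.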